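The 3-pyridyl member: `C[CH2:5][OH:9].C/[N:3]=[CH:6]/c1cccnc1>>C[CH:5]=[O:9].C[NH:3][CH2:6]c1cccnc1`. The tert-butyl member: `C[CH2:5][OH:9].CC(C)(C)/[CH:6]=[N:3]/C>>C[CH:5]=[O:9].CC(C)(C)[CH2:6][NH:3]C`.

One class holds both reactions shown: taken from left to right as drawn, either one is an uncatalysed transfer of two hydrogens from an alcohol to an imine.

Both members have the same alcohol on the left-hand side, `C[CH2:5][OH:9]`, and the same aldehyde on the right-hand side, `C[CH:5]=[O:9]`. The other molecule on the left-hand side is the imine: `C/[N:3]=[CH:6]/c1cccnc1` in the 3-pyridyl member and `CC(C)(C)/[CH:6]=[N:3]/C` in the tert-butyl member. The other molecule on the right-hand side is a secondary amine: `C[NH:3][CH2:6]c1cccnc1` in the 3-pyridyl member and `CC(C)(C)[CH2:6][NH:3]C` in the tert-butyl member. H5 is bonded to C5 on the left-hand side and to C6 on the right-hand side, so H5-C5 breaks and H5-C6 forms. H9 is bonded to O9 on the left-hand side and to N3 on the right-hand side, so O9-H9 breaks and H9-N3 forms. C5-O9 rises to a double bond, and C6-N3 drops to a single bond. The one group changed from one member to the other is the group on C6: a 3-pyridyl ring in one, a tert-butyl group in the other. On both sides it stands directly on C6, an atom whose bonds change: on the left-hand side C6 is the imine carbon, and on the right-hand side C6 is the amine carbon that carries the former H5.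

Only the medium changes; the reaction energies stay electronic and at B3LYP-D3(BJ)/def2-SVP; the structures of reactants and products were optimised once, in the gas phase, and both media use them; which member has the lower, that is the more negative, reaction energy is said only for differences above 1.0 kcal/mol; a reaction energy is, for both members, the difference between the separate, relaxed molecules of the two sides, left-hand side subtracted from right-hand side.

In the gas phase the 3-pyridyl member shows a reaction energy of -2.7 kcal/mol, the tert-butyl member one of -5.6 kcal/mol; the tert-butyl member's reaction energy is the lower of the two, by 2.9 kcal/mol.

In a conductor-like polarizable continuum model of acetonitrile the reaction energy of the 3-pyridyl member is -2.8 kcal/mol and that of the tert-butyl member -5.1 kcal/mol; the two differ by 2.3 kcal/mol, with the tert-butyl member the lower.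

The tert-butyl member's reaction energy less the 3-pyridyl member's equals the energy of an exchange on paper, in which the tert-butyl member's reaction runs forwards and the 3-pyridyl member's backwards.

Putting the conductor-like model of acetonitrile in place of the gas phase shifts the 3-pyridyl member's reaction energy by -0.1 kcal/mol and the tert-butyl member's by +0.5 kcal/mol; the difference was -2.9 kcal/mol and becomes -2.3 kcal/mol: a change of 0.6 kcal/mol.

For 133 pairs from 123 reactions of the class, the median sizes are 0.6 kcal/mol for the shift of a reaction energy and 0.5 kcal/mol for the change of a difference; in eight pairs out of ten the change stays at 1.0 kcal/mol or less; a lower member is named in the gas phase in 91 pairs; in the conductor-like model of acetonitrile that member stays lower in 89, gives way in none, and the call is too close in 2; this pair is part of that count.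

Given a further pair from this class, carry the difference in the gas phase over unchanged; eight times out of ten the difference in the conductor-like model of acetonitrile lies within 1.0 kcal/mol of that; the lower member stays the lower in 89 of 91 pairs that can be ranked; single reaction energies are shifted more, but less than twice as much: 0.6 kcal/mol against 0.5 kcal/mol in the median; whether the continuum model is right in itself, these counts do not say.

For this pair the rule is off by 0.6 kcal/mol, a miss within the 1.0 kcal/mol that covers eight pairs in ten; the tert-butyl member stays the lower member, in the gas phase and in the conductor-like model of acetonitrile.

How often such an estimate holds was counted on some computed cases of the class; for further cases it may hold less often.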